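Student: Looking at `[CH2:5]=[O+:6][O-:8].c1cc([CH:1]=[CH2:7])cs1>>c1cc([C@H:1]2[CH2:5][O:6][O:8][CH2:7]2)cs1`, which bonds are made and lost, and what margin do I keep on a further step of this class?

Tutor: C5-C1 and O8-C7 are the bonds to be made; both are new on the product side, and no drawn bond breaks outright. The step drawn here, read from left to right, is a 1,3-dipolar cycloaddition of a carbonyl oxide to an alkene. The left side holds two molecules. The carbonyl oxide `[CH2:5]=[O+:6][O-:8]` is a chain of three heavy atoms: C5 carries two hydrogens and a double bond to O6, O6 bears the formal positive charge, and the terminal O8 bears the formal negative charge. The alkene `[CH2:7]=[CH:1]c1ccsc1` is a thiophene ring with a vinyl group on a ring carbon that is not bonded to sulfur. In that vinyl group, C1 carries one hydrogen and the thiophene ring, while C7, at the end, carries two hydrogens. C5-O6 drops to a single bond, and C1-C7 drops to a single bond. The right side is one molecule, `c1cc([CH:1]2[CH2:5][O:6][O:8][CH2:7]2)cs1`, a neutral five-membered ring of three carbons and two oxygens, running C1, C5, O6, O8, C7. The thiophene ring is its one substituent, on C1, and C5 and C7 are ring carbons with two hydrogens each.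

All energies are electronic energies in the gas phase; both levels are run on one set of geometries, from B3LYP-D3(BJ)/def2-SVP; reaction energies are differences between the separate, relaxed molecules of the two sides. This step's reaction energy is -59.4 kcal/mol at B3LYP/def2-SVP and -64.3 kcal/mol at B3LYP-D3(BJ)/def2-SVP; that is a shift of -4.9 kcal/mol. In this class, with 241 steps counted, the shift has a median of -5.2 kcal/mol, eight of ten from -6.5 kcal/mol to -4.5 kcal/mol; among those counted, this step lies inside that span. Given a further step of the class, the reaction energy at B3LYP-D3(BJ)/def2-SVP is estimated as the one at B3LYP/def2-SVP less 5.2 kcal/mol; the margin is 1.3 kcal/mol, that span's farthest reach from its median; what the margin covers is the shift's spread among the counted steps, not the error of either level. Worked on this step, -59.4 kcal/mol less 5.2 kcal/mol makes -64.6 kcal/mol, against -64.3 kcal/mol at B3LYP-D3(BJ)/def2-SVP; 0.3 kcal/mol apart, inside the margin.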